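How high is the barrier of the step below, and how long are the bonds to the two transferring protons at its transition state? The forecaster could see the structures, the bonds that change and what was asked, and it could see no number from the calculation. The step as drawn is `CC(C)(C)O[C@@:8](Oc1ccccc1)([N@@H+:1]1CC(=O)N[C@H](C(=O)NCCn2nc(-c3ccccc3)ccc2=O)C1)[O-:6].[nH:9]1[c:3](cccc1)=[O:11]>>c1(-c2ccc(=O)n(CCNC(=O)[C@@H]3C[N:1]([C@:8](Oc4ccccc4)(OC(C)(C)C)[OH:6])CC(N3)=O)n2)ccccc1.c1[c:3]([n:9]ccc1)[OH:11]`.

What happens here is a proton relay through 2-pyridone that turns a zwitterionic tetrahedral adduct into the neutral form.

The substrate carries a formal negative charge on O6 and a formal positive charge on N1, which bears H1. The pyridone is a six-membered ring. In it, N9 bears H9 and C3 bears O11. O6-H9 and H1-O11 form, while N1-H1 and N9-H9 break.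

The forecaster reasoned that charges separated on nearby atoms would be poorly stabilised. It reasoned that the alkoxide oxygen would be an extremely strong base. The forecaster assumed an electron-poor carbon next to N1, which should make the ammonium proton unusually acidic. Both proton transfers should therefore be strongly driven, and the barrier should cost some reorganisation of the two partners and not much else. The forecaster reasoned that the alkoxide would be the strongest driving partner. It expected H9 to be drawn strongly towards O6, so that O6-H9 should be close to a normal hydroxyl bond at the saddle point. The forecaster expected H1 to stay behind, since O11 should be a weak base until the ring gained anionic character from losing H9. That should leave H1-O11 a stretched contact at the saddle point.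

The zero is the starting minimum, in gas-phase free energy (low modes after Grimme, 298 K, 1 atm), except where stated; at the start of the path the molecules lie together as a single complex. The neural network potential OrbMol v2 produced both energies and geometries.

For the overall step, the calculation finds a reaction energy of -1.6 kcal/mol from the first minimum to the last, the products staying together as one complex. The height of the step comes out as a barrier of 2.7 kcal/mol. The blind forecast of 2.5 kcal/mol for the barrier turned out 0.2 kcal/mol too low. One starting conformer stands behind the barrier.

Now the geometry. The reactant picture has N1-H1 measuring 1.05 Å at the path's start and an N9-H9 distance of 1.04 Å at the path's start. The saddle point shows N1-H1 of length 1.38 Å in the transition state and an N9-H9 distance of 1.15 Å at the saddle. GFN2-xTB provided the bond orders, of Wiberg's kind. In the same picture the two breaking bonds have an N1-H1 bond order of 0.34 in the transition structure and an N9-H9 bond order of 0.60. Beside them stand a C8-O6 bond order of 1.19 and an O11-C3 bond order of 1.29.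

At O6, the computed saddle point shows an O6-H9 bond order of 0.28 and an O6-H9 distance of 1.36 Å at the saddle point. The guess of 1.18 Å for O6-H9 came out 0.18 Å too short. The product has O6-H9 of length 1.00 Å at the path's end, and beside it an H1-O11 distance of 0.99 Å in the path's last minimum. At O11, the computed saddle point has an H1-O11 bond order of 0.53 at the saddle point and an H1-O11 distance of 1.14 Å in the transition structure. The forecast of 1.40 Å for H1-O11 proved 0.26 Å too long. The potential was built to copy ωB97M-V in def2-TZVPD. The energy of the saddle point was lowered by three tenths of a kcal/mol, a shift fitted to DFT on related steps.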